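Take `O[CH:3](/[N:7]=[NH+:9]\[CH2-:1])[OH:8]>>O/[CH:3]=[N:7]\[NH:9][CH2:1][OH:8]`: the bond to be made is C1-O8, and the bond to be broken is C3-O8. What has to be known is where O8 goes, and the drawing answers that much. C3, N7, N9 and C1 make a chain of four atoms, and O8 starts on C3 at one end of it and finishes on C1, the methylene end, at the other. C3 keeps its second hydroxyl group, C3-N7 rises to a double bond, and N7-N9 drops to a single bond. The reactant is drawn with a positive charge on N9 and a negative charge on C1; the product is drawn with neither.

A drawing carries no energy, though, and a sceptic has questions left. How high is the saddle point between these two structures? What energy separates the two ends of the path? And does a barrier keep its value when the level changes?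

Every number needs its footing. The saddle point and the minima on both sides were optimised at B3LYP-D3(BJ)/def2-SVP in the gas phase, and every other level is a single point on those structures. One convention comes next: unless something else is named, an energy here is an electronic energy at B3LYP-D3(BJ)/def2-SVP in the gas phase, and a barrier is counted from the minimum at the reactant end of the path.

The height of the saddle point is the thing to ask for now, and the calculation finds a barrier of 38.4 kcal/mol in electronic energy above the minimum at the reactant end of the path at B3LYP-D3(BJ)/def2-SVP in the gas phase. The step as a whole carries a reaction energy in electronic energy between the minima at the two ends of the path at B3LYP-D3(BJ)/def2-SVP in the gas phase that comes to -24.7 kcal/mol.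

How much of that height belongs to the dispersion term? Taking the term away leaves a barrier of 38.7 kcal/mol in electronic energy above the minimum at the reactant end of the path at B3LYP/def2-SVP//B3LYP-D3(BJ)/def2-SVP in the gas phase. The ends of the path then stand at a reaction energy in electronic energy between the minima at the two ends of the path at B3LYP/def2-SVP//B3LYP-D3(BJ)/def2-SVP in the gas phase that comes to -25.6 kcal/mol. The comparison can be put in one line: at B3LYP-D3(BJ)/def2-SVP, in electronic energy, the D3(BJ) dispersion term moves the barrier, counted from the minimum at the reactant end of the path, by 0.3 kcal/mol, which counts as about the same.

What remains is a level that differs in both functional and basis set, and the sceptic has to ask what becomes of the number there. The single point at ωB97M-V/def2-TZVP returns a barrier of 33.4 kcal/mol in electronic energy above the minimum at the reactant end of the path at ωB97M-V/def2-TZVP//B3LYP-D3(BJ)/def2-SVP in the gas phase. For the two ends, this calculation has a reaction energy in electronic energy between the minima at the two ends of the path at ωB97M-V/def2-TZVP//B3LYP-D3(BJ)/def2-SVP in the gas phase that comes to -26.8 kcal/mol. One figure is still owed, the shift against the level of the structures: going from B3LYP-D3(BJ)/def2-SVP to ωB97M-V/def2-TZVP//B3LYP-D3(BJ)/def2-SVP, in electronic energy in the gas phase, lowers the barrier, counted from the minimum at the reactant end of the path, by 4.9 kcal/mol.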